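I start with the drawing, to sort out what has to be made and what has to be broken: `c1ccc([CH:2]=[N+:8]=[N-:3])cc1.c1cc([C:9]#[CH:6])co1>>c1ccc([C@@H:2]2[N:8]=[N:3][CH:6]=[C:9]2c2ccoc2)cc1`. Two bonds have to be made: C2-C9 and N3-C6. Nothing is drawn as breaking. C2-N8 drops to a single bond. C9-C6 stands as a triple bond on the left and as a double bond on the right.

Now the atoms, one by one. C2 is the diazo carbon: it carries the phenyl group and one hydrogen. N8 stands in the middle of the chain and bears the formal plus charge. N3, at the end of the chain, bears the formal minus charge. On the other partner, C9 carries the furan ring, and C6 is the terminal carbon with its hydrogen. I join C2 to C9 and N3 to C6, then walk round the new ring: C2, N8, N3, C6, C9, back to C2. That is a ring of five atoms. The phenyl group stays on C2, and the furan ring stays on C9. I can name the step now. As drawn, from left to right, this step is a 1,3-dipolar cycloaddition of a diazo compound to an alkyne.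

I need my terms in place for the path. The bond orders are of Wiberg's kind, in the IAO basis. Unless something else is named, barriers are counted from the complex of the two partners and given in electronic energy, in the gas phase, at B3LYP-D3(BJ)/def2-SVP.

Where does the transition state lie? The transition state comes at 33% of the stretch of the path in which the bonds change. I put my eye on C2 and C9, and on N3 and C6. Once 33% of the stretch of the path in which the bonds change lies behind, the electronic energy at B3LYP-D3(BJ)/def2-SVP in the gas phase has come to 20.3 kcal/mol above the complex of the two partners; C2-C9 measures 2.31 Å (bond order 0.27), N3-C6 measures 2.15 Å (0.33).

How high is the climb? In the calculation it comes out as a 20.3 kcal/mol barrier in electronic energy above the complex of the two partners at B3LYP-D3(BJ)/def2-SVP in the gas phase. Beside it stands a 22.6 kcal/mol barrier in electronic energy above the complex of the two partners at ωB97M-V/def2-TZVP//B3LYP-D3(BJ)/def2-SVP in the gas phase.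

How far have the forming bonds come at the transition state? Early or late is judged here by the bond orders: on average the two forming bonds have come 28% of their way at the transition state (early under 40%, late over 60%), which makes it early; the place on the way, in per cent of the stretch, is a second measure.

Do the two new bonds change at the same time, or one after the other? Along the path N3-C6 and C2-C9 change together. At what place in the stretch does each bond reach its midway mark? C2-C9 is half changed at 51% of the stretch of the path in which the bonds change, and N3-C6 is half changed at 50% of that stretch. I settle that and note the overall form. The path has a single stage.

I walk on past the saddle point and read C2-C9 and N3-C6 again. Once 98% of the stretch of the path in which the bonds change lies behind, the electronic energy at B3LYP-D3(BJ)/def2-SVP in the gas phase has come to 30.5 kcal/mol below the complex of the two partners; C2-C9 measures 1.57 Å (bond order 0.94), N3-C6 measures 1.49 Å (1.05). The path goes on beyond the point at 98% of that stretch: the energy there is still 12.8 kcal/mol above the minimum at the product end of the path. The calculation gives a reaction energy of -43.3 kcal/mol in electronic energy between the minima at the two ends of the path at B3LYP-D3(BJ)/def2-SVP in the gas phase.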